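What has to be made and broken when the two molecules in `C[C:3](C)=[O+:4][O-:7].Brc1ccc(C[SH:9])cc1>>C[C:3](C)([O:4][OH:7])[S:9]Cc1ccc(Br)cc1` become one?

C3-S9 and O7-H9 are the new bonds, and S9-H9 is the one that breaks. As drawn, from left to right, this step is an addition of the S-H bond of a single thiol molecule across a carbonyl oxide, computed in the gas phase.

On the left stand two molecules. The carbonyl oxide is `C[C:3](C)=[O+:4][O-:7]`: a chain of three heavy atoms, C3, O4 and O7, with a double bond between C3 and O4, a formal positive charge on O4 and a formal negative charge on the terminal O7. Two methyl groups sit at C3, and no hydrogen sits there. The thiol is `[SH:9]Cc1ccc(Br)cc1`, a benzyl thiol: S9 carries H9 and a methylene group, and that methylene group stands on a benzene ring with bromine at the para position. On the right stands a single neutral molecule, `C[C:3](C)([O:4][OH:7])[S:9]Cc1ccc(Br)cc1`. C3-O4 drops to a single bond, and the formal charges on O4 and O7 are gone. C3 is now a saturated carbon with four single bonds. Sulfur has become the thioether link between this carbon and the benzylic methylene group. O7 closes the chain as part of a hydroperoxide group, with H9 at its end.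

A reaction energy here is the product side's energy less the reactant side's, taken between the separate, relaxed molecules of the two sides; the class is one in which two molecules become one; energies, geometries and harmonic frequencies alike come from B3LYP-D3(BJ)/def2-SVP, gas phase; ideal gases, 1 atm for each species, 298.15 K: so the free energies are defined; the entropy term is the step's change of entropy times minus the temperature, and entropy that is lost gives that term a plus sign. This step's reaction energy: -42.0 kcal/mol in electronic energy, -24.6 kcal/mol in free energy; the correction is +17.4 kcal/mol. +13.6 kcal/mol is the entropy term by itself: two freely moving molecules have become one, which trades translation and rotation for vibration; what is left of the correction, +3.8 kcal/mol, is zero-point energy and thermal enthalpy. Class aside, over 30,148 computed steps in which two molecules become one, none larger than 28 non-hydrogen atoms, the corrections centre on a median of +18.1 kcal/mol, with four in five between +16.0 kcal/mol and +19.8 kcal/mol; where no class is known, the rule by the count of molecules serves: add 18.1 kcal/mol to the electronic reaction energy and keep a margin of 2.1 kcal/mol. That margin comes from the classes counted, most of them cycloadditions, and does not hold for every class: many steps that join two molecules add only about 15 kcal/mol. Among 92 counted steps of this class the median correction is +17.8 kcal/mol; +17.0 kcal/mol to +19.1 kcal/mol holds four in five; this step lies inside that range. The reaction energy in free energy of a further step of this class is estimated as its electronic reaction energy plus 17.8 kcal/mol, the margin being 1.3 kcal/mol (that range's widest reach from the median: at least four in five of the counted corrections are inside that margin); it is the correction's spread that the margin measures: how accurate the reaction energy is at this level is another matter. On this step, by the count of molecules alone, -42.0 kcal/mol plus 18.1 kcal/mol gives -23.9 kcal/mol, which lies 0.7 kcal/mol from the computed -24.6 kcal/mol: inside the count's margin of 2.1 kcal/mol. Worked with the class's median, -42.0 kcal/mol plus 17.8 kcal/mol comes to -24.2 kcal/mol, which lies 0.4 kcal/mol from the computed -24.6 kcal/mol, inside the class's margin of 1.3 kcal/mol; of the two the class's rule lands nearer.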